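Start by reading the groups at the reacting atoms off the drawing, and you have this step in front of you: `c1ccc([CH:7]=[N+:8]=[N-:5])cc1.C1CC[C:9](=[S:4])CC1>>c1ccc([C@@H:7]2[N:8]=[N:5][C:9]3(CCCCC3)[S:4]2)cc1`. As drawn, from left to right, this step is a 1,3-dipolar cycloaddition of a diazo compound to a thiocarbonyl group.

What sits at C7? A phenyl ring and a single hydrogen, with N8 attached by a double bond and N5 at the end of the chain, bonded to N8 alone. As drawn, N8 carries a positive formal charge and N5 a negative one. That is the diazo compound, `[N-]=[N+]=Cc1ccccc1`. The other molecule, `[S:4]=[C:9]1CCCCC1`, is a six-membered carbon ring carrying a thiocarbonyl group. And at C9? You find two methylene groups of that ring, and S4 as a terminal atom, bonded to C9 alone.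

Now look at the right-hand side, where a single molecule stands: `c1ccc([C@@H:7]2[N:8]=[N:5][C:9]3(CCCCC3)[S:4]2)cc1`. Which bonds are new? C7-S4 forms, and N5-C9 forms. Which bonds are gone? You will find none broken outright: C7-N8 drops to a single bond, and S4-C9 drops to a single bond. The product holds a new five-membered ring of two carbons, two nitrogens and one sulfur. What has become of C9? It now belongs to two rings of the product, joined to S4 and N5 as well as to its two methylene groups. And C7? It bears four different groups, and the drawing gives it one definite configuration. The formal charges on N5 and N8 are gone.

Each reaction energy is taken between the separate, relaxed molecules of the two sides; the comparison is of electronic energies in the gas phase; only the level of the energy changes: the geometries are those of B3LYP-D3(BJ)/def2-SVP. This step's reaction energy reads -18.1 kcal/mol at B3LYP/def2-SVP and -27.6 kcal/mol at B3LYP-D3(BJ)/def2-SVP: a shift of -9.5 kcal/mol. Among the 71 steps counted for this class, the shift has its median at -8.1 kcal/mol; -9.5 kcal/mol to -6.2 kcal/mol holds eight of ten; this step, one of those counted, lies at the lower end of that span. With a further step of this class in hand, the reaction energy at B3LYP-D3(BJ)/def2-SVP is estimated as the one at B3LYP/def2-SVP less 8.1 kcal/mol, usually to within 1.9 kcal/mol, as far as that span reaches from the median; the margin is on the shift between the two levels alone, not on how accurate either level is. This step by the rule: -18.1 kcal/mol less 8.1 kcal/mol comes to -26.2 kcal/mol; at B3LYP-D3(BJ)/def2-SVP the calculation gives -27.6 kcal/mol; the difference, 1.4 kcal/mol, is inside the margin.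

How often such an estimate holds was counted on some computed cases of the class; for further cases it may hold less often.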